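What barrier belongs to the step `CC(C)O[C@H:4]([CH:1]=[CH2:3])[O:5][C:8](C(F)(F)F)=[NH:9]>>CC(C)O/[CH:4]=[CH:1]/[CH2:3][NH:9][C:8](C(F)(F)F)=[O:5]`, and on what does its number depend? In the reactant, C4 carries the isopropoxy oxygen and O5, and it is also bonded to C1. C1 is double-bonded to the methylene end C3. O5 is joined to C8, which carries the trifluoromethyl group and is double-bonded to N9. In the same step N9-C3 forms and O5-C4 breaks, C8-O5 rises to a double bond, C4-C1 rises to a double bond, N9-C8 drops to a single bond and C1-C3 drops to a single bond.

As drawn, from left to right, this step is a [3,3]-sigmatropic rearrangement of an allylic imidate to an amide (the Overman type).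

At the saddle point the reacting atoms form a ring of six atoms, in the chair shape.

From the structures one would expect a barrier somewhat below that of a plain allylic imidate and a clearly exothermic reaction. The forecaster expected C4 to acquire partial positive character at the transition state. The lone pair of the isopropoxy oxygen should delocalize into that carbon and ease the climb. The forecaster mistakenly reasoned that the trifluoromethyl group would make the product carbonyl especially stable, when in fact this group withdraws electrons and makes that carbonyl more electrophilic. The forecaster concluded that exchanging a carbon-nitrogen double bond and a carbon-oxygen single bond for a carbon-oxygen double bond and a carbon-nitrogen single bond would be strongly downhill. The forecaster judged that gaining a conjugated enol ether and losing the acetal stabilization at C4 would roughly offset.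

A number for the climb needs its convention named first. Unless the sentence names something else, read every energy as electronic energy at ωB97M-V/def2-TZVP on geometries from B3LYP-D3(BJ)/def2-SVP in the gas phase and every barrier as measured from the reactant at its lowest located minimum. On that footing the calculation gives a barrier that comes to 27.4 kcal/mol in electronic energy above the reactant at its lowest located minimum at ωB97M-V/def2-TZVP//B3LYP-D3(BJ)/def2-SVP in the gas phase. The blind forecast of 24.0 kcal/mol for the barrier in electronic energy above the reactant at its lowest located minimum at ωB97M-V/def2-TZVP//B3LYP-D3(BJ)/def2-SVP in the gas phase was 3.4 kcal/mol too low.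

The end of the path offers a further starting point. Counted from there, the step shows a barrier that comes to 27.4 kcal/mol in electronic energy above the minimum at the reactant end of the path at ωB97M-V/def2-TZVP//B3LYP-D3(BJ)/def2-SVP in the gas phase.

Now the level of theory. On the geometries optimised at B3LYP-D3(BJ)/def2-SVP, the saddle point's and those of the minima on both sides, the barrier in electronic energy above the reactant at its lowest located minimum in the gas phase comes to 22.3 kcal/mol at B3LYP-D3(BJ)/def2-SVP, 21.7 kcal/mol at B3LYP-D3(BJ)/6-31G(d), 31.5 kcal/mol at M06-2X/6-31G(d) and 27.4 kcal/mol at ωB97M-V/def2-TZVP. Two shifts come next. For the first, in electronic energy in the gas phase, the change from B3LYP-D3(BJ)/def2-SVP to B3LYP-D3(BJ)/6-31G(d)//B3LYP-D3(BJ)/def2-SVP moves the barrier, counted from the reactant at its lowest located minimum, by 0.6 kcal/mol: the two values count as about the same. For the second, in electronic energy in the gas phase, the change from B3LYP-D3(BJ)/def2-SVP to M06-2X/6-31G(d)//B3LYP-D3(BJ)/def2-SVP raises the barrier, counted from the reactant at its lowest located minimum, by 9.2 kcal/mol.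

Solvent comes last, with two continuum models for each of two media. Going from the gas phase to a conductor-like polarizable continuum model of toluene at B3LYP-D3(BJ)/def2-SVP, in electronic energy, lowers the barrier, counted from the reactant at its lowest located minimum, by 2.4 kcal/mol; going from the gas phase to the SMD (solvation model based on density) continuum model of toluene at B3LYP-D3(BJ)/def2-SVP, in electronic energy, lowers the barrier, counted from the reactant at its lowest located minimum, by 2.3 kcal/mol. In the second medium, going from the gas phase to a conductor-like polarizable continuum model of acetonitrile at B3LYP-D3(BJ)/def2-SVP, in electronic energy, lowers the barrier, counted from the reactant at its lowest located minimum, by 4.6 kcal/mol; going from the gas phase to the SMD (solvation model based on density) continuum model of acetonitrile at B3LYP-D3(BJ)/def2-SVP, in electronic energy, lowers the barrier, counted from the reactant at its lowest located minimum, by 5.0 kcal/mol.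

The step ends at the product `CC(C)O/C=C/CNC(=O)C(F)(F)F`. The step has a -15.6 kcal/mol reaction energy in electronic energy between the reactant and the product, each at its lowest located minimum at ωB97M-V/def2-TZVP//B3LYP-D3(BJ)/def2-SVP in the gas phase. The path has a -13.8 kcal/mol reaction energy in electronic energy between the minima at the two ends of the path at ωB97M-V/def2-TZVP//B3LYP-D3(BJ)/def2-SVP in the gas phase. The path also has a -16.7 kcal/mol reaction energy in electronic energy between the minima at the two ends of the path at B3LYP-D3(BJ)/def2-SVP in the gas phase. The blind forecast of -17.0 kcal/mol for the reaction energy in electronic energy between the reactant and the product, each at its lowest located minimum at ωB97M-V/def2-TZVP//B3LYP-D3(BJ)/def2-SVP in the gas phase was 1.4 kcal/mol too low, which counts as a hit.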